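Anyone who makes rings like this starts with the drawing: `C/[CH:1]=[CH:9]/[CH:7]=[CH2:3].COC(OC)[CH:2]=[O:4]>>COC(OC)[C@@H:2]1[C@H:1](C)[CH:9]=[CH:7][CH2:3][O:4]1`. The diene `[CH2:3]=[CH:7]/[CH:9]=[CH:1]/C` has a methyl group on C1 and a bare methylene end at C3. The aldehyde `COC([CH:2]=[O:4])OC` has a dimethoxymethyl group on its carbonyl carbon C2. The second aldehyde, `O=CC(F)F`, has a difluoromethyl group on that same carbon. Nothing else differs between the two reactions.

Two bonds form, C1-C2 and C3-O4. C2-O4 drops to a single bond, C1-C9 and C7-C3 drop to single bonds, and C9-C7 rises to a double bond. The product ring has six atoms: C2, C1, C9, C7, C3 and O4. The varied group therefore stands directly on an atom that gains a bond, and it ends up on the ring carbon beside the one with the methyl group. O4, the other atom of the carbonyl, is its next neighbour but one.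

From the structures alone, one would expect the two fluorines to drain electron density from the carbonyl and make C2 strongly electrophilic. The forecaster reasoned that the two oxygens of the dimethoxymethyl group would pull much more weakly. It expected that group to get in the way as well. The forecaster concluded that the difluoromethyl member should have the lower barrier, and it guessed the size of the gap too.

What follows is electronic energy at ωB97M-V/def2-TZVP on geometries from B3LYP-D3(BJ)/def2-SVP in the gas phase, with each barrier counted from the separated molecules, wherever nothing else is named. On the two barriers, the blind forecast that the difluoromethyl member would have the lower barrier holds: the barrier in electronic energy above the separated molecules at ωB97M-V/def2-TZVP//B3LYP-D3(BJ)/def2-SVP in the gas phase for the dimethoxymethyl member, 23.2 kcal/mol, is higher than that for the difluoromethyl member, 20.6 kcal/mol. Stated from one member to the other, the barrier in electronic energy above the separated molecules at ωB97M-V/def2-TZVP//B3LYP-D3(BJ)/def2-SVP in the gas phase of the dimethoxymethyl member lies 2.6 kcal/mol above that of the difluoromethyl member. The blind forecast of 4.0 kcal/mol for the gap by which the difluoromethyl member would lie below the other, both barriers taken in electronic energy above the separated molecules at ωB97M-V/def2-TZVP//B3LYP-D3(BJ)/def2-SVP in the gas phase, came out 1.4 kcal/mol too large, which counts as a hit.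

Now to the transition state of each member, where the reacting atoms form a ring of six atoms. The bond to ask about at once is C1-C2, which starts at the carbon with the varied group. Then comes C3-O4, which starts at the neighbour of that carbon. What charge sits on each of the four atoms? The charges are IAO charges and the bond orders are of Wiberg's kind, in the IAO basis, at B3LYP-D3(BJ)/def2-SVP. The two members are about the same in the mean share of their change in bond order that the two forming bonds have made, the charge on C1, the charge on C3, the charge on C2 and the charge on O4, all at the transition state.

How evenly do the two new bonds change in each member? The calculation has a synchronicity of 0.90 at the transition state of the dimethoxymethyl member, beside a synchronicity of 0.85 at the transition state of the difluoromethyl member. As for the place of each saddle point along the path, the transition state is central in both members.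

The step ends at the ring products `COC(OC)[C@H]1OCC=C[C@H]1C` and `C[C@@H]1C=CCO[C@@H]1C(F)F`. For these end points, the reaction energy in electronic energy between the separate, relaxed molecules of the two sides at ωB97M-V/def2-TZVP//B3LYP-D3(BJ)/def2-SVP in the gas phase for the difluoromethyl member, -32.2 kcal/mol, is lower than that for the dimethoxymethyl member, -29.2 kcal/mol.

And with the method used for the geometries? The barrier in electronic energy above the separated molecules at B3LYP-D3(BJ)/def2-SVP in the gas phase for the dimethoxymethyl member, 17.6 kcal/mol, is higher than that for the difluoromethyl member, 13.8 kcal/mol.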